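Let us take this slowly at the board, starting with the step as drawn: `C[N+:8](=[CH2:3])[N-:1]C(=O)c1ccccc1.N#CC[C:2]#[CH:9]>>C[N:8]1[CH2:3][C:2](CC#N)=[CH:9][N:1]1C(=O)c1ccccc1`. On the left partner, N8 carries a methyl group and a formal positive charge, and a double bond joins it to C3, a methylene end. Next to N8 sits N1, which has a formal negative charge and a benzoyl group. On the right partner, the triple bond runs between C2 and C9. C2 carries a cyanomethyl group, and C9 is the terminal carbon with its one hydrogen. The step drawn here, read from left to right, is a 1,3-dipolar cycloaddition of an azomethine imine to an alkyne.

Now we compare the two sides of the arrow. C3-C2 forms and N1-C9 forms, so two new bonds tie the partners to each other. C3-N8 is drawn double on the left and single on the right. C2-C9 is drawn triple on the left and double on the right. The methyl group stays on N8, the benzoyl group stays on N1, and the cyanomethyl group stays on C2. The drawn product holds a five-membered ring. Reading round that ring, we meet N8, C3, C2, C9 and N1.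

For our walk along the path, unless something else is named, an energy here is an electronic energy at B3LYP-D3(BJ)/def2-SVP in the gas phase and a barrier is counted from the complex of the two partners. Also, by bond order is meant the Wiberg bond order in the IAO basis, by charge the IAO charge.

What do the distances from C3 to C2 and from N1 to C9 look like partway along? In the calculation, 25% into the stretch of the path in which the bonds change, the electronic energy at B3LYP-D3(BJ)/def2-SVP in the gas phase stands at 10.6 kcal/mol above the complex of the two partners; C3-C2 is 2.43 Å long (bond order 0.17), N1-C9 is 2.35 Å long (0.17).

Where does the transition state lie on the stretch that carries C3-C2 and N1-C9? The transition state comes at 36% of the stretch of the path in which the bonds change.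

How far have C3-C2 and N1-C9 come in bond order at that saddle point? At the transition state the two forming bonds stand, on average, at 27% of their change in bond order; under 40% counts as early and over 60% as late, so it is early; the per cent of the stretch measures something else, the place on the way.

And how high is the saddle point that C3-C2 and N1-C9 have to pass? The computed summit comes out as a barrier of 11.8 kcal/mol at B3LYP-D3(BJ)/def2-SVP in the gas phase, in electronic energy, above the complex of the two partners. Beside it stands a barrier of 14.7 kcal/mol at ωB97M-V/def2-TZVP//B3LYP-D3(BJ)/def2-SVP in the gas phase, in electronic energy, above the complex of the two partners.

Now we return to the atoms C3 and C2, and N1 and C9, once more: 98% into the stretch of the path in which the bonds change, the electronic energy at B3LYP-D3(BJ)/def2-SVP in the gas phase stands at 39.5 kcal/mol below the complex of the two partners; C3-C2 is 1.53 Å long (bond order 0.97), N1-C9 is 1.53 Å long (1.00). The point at 98% of that stretch is not the path's end: its energy stands 16.3 kcal/mol above the minimum at the product end of the path. The step as a whole carries a -55.8 kcal/mol reaction energy at B3LYP-D3(BJ)/def2-SVP in the gas phase, in electronic energy, between the minima at the two ends of the path.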